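`CN[N:2]=[CH2:6].C[N:4](C)[CH3:9]`

N4-C6 and C9-N2 have to be made and C9-N4 has to be broken in the reaction `CN[N:2]=[CH2:6].C[N:4](C)[CH3:9]>>CN[N:2]([CH2:6][N:4](C)C)[CH3:9]`. Steps of two public data sets, computed anew, with the same pattern of forming, breaking and order-changing bonds between the same elements make up its class. One reactant, `[CH2:6]=[N:2]NC`, is the methylhydrazone of formaldehyde, a chain of four heavy atoms. Its methylene carbon C6 carries two hydrogens and is doubly bonded to N2. N2 bears no hydrogen, and its remaining single bond leads to a second nitrogen, which bears one hydrogen and one methyl group. That second nitrogen has no label, and none of its bonds changes in this step. The other reactant, `C[N:4](C)[CH3:9]`, is trimethylamine. N4 carries three methyl groups and no hydrogen. The three groups are alike as drawn, and the labelled one, C9, is a methyl carbon with three hydrogens. No atom in either structure bears a formal charge, and no hydrogen changes its place in the step. The methyl group C9 passes from N4 to N2, while N4 attaches to C6, and C6-N2 drops to a single bond. At the saddle point the reacting atoms N2, C6, N4 and C9 form a ring of four atoms. The two molecules end as one, `CN[N:2]([CH3:9])[CH2:6][N:4](C)C`, whose new bonds are N4-C6 and C9-N2. N2 now bears the methyl group C9, the methylene carbon C6 and the second nitrogen, each by a single bond, and N4 bears two methyl groups and C6.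

Both barriers are electronic energies in the gas phase, counted from the separated molecules, on geometries from B3LYP-D3(BJ)/def2-SVP. At B3LYP/def2-SVP this step's barrier is 77.9 kcal/mol, at B3LYP-D3(BJ)/def2-SVP 71.2 kcal/mol: a move by -6.7 kcal/mol. For that change the class's median is -6.7 kcal/mol over 106 steps computed alike; eight of ten lie between -8.1 kcal/mol and -5.1 kcal/mol; this step lies inside that span. What to allow for on a next step of this class computed alike: 1.6 kcal/mol around the barrier at B3LYP/def2-SVP with the class's median added, as in eight of ten or more of these steps. For this step too the sum came within the allowance: 71.2 kcal/mol, 0.0 kcal/mol from its barrier at B3LYP-D3(BJ)/def2-SVP; without the median added the miss is 6.7 kcal/mol; this step is itself among the 106 steps counted.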